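Which bonds have to change in `C[C:8]#[N+:4][N-:6]/[CH:2]=[N:9]/c1ccc(C#N)cc1>>C[c:8]1[n:4][n:6][cH:2][n:9]1-c1ccc(C#N)cc1`, and what barrier does the calculation give for that step?

As drawn, from left to right, this step is a ring closure of an N-imidoyl nitrile imine to a 4H-1,2,4-triazole. One bond has to be made, C8-N9, and the drawing shows none broken. The reactant is an open chain of five reacting atoms: C8, N4, N6, C2 and N9. C8 carries a methyl group and is joined by a triple bond to N4, which bears the formal positive charge. N6 bears the formal negative charge and is joined by a single bond to C2. C2 carries one hydrogen and is joined by a double bond to N9, and N9 carries a phenyl ring with a cyano group in the para position. The product `C[c:8]1[n:4][n:6][cH:2][n:9]1-c1ccc(C#N)cc1` holds a five-membered ring with three nitrogen atoms and no formal charges. The new bond C8-N9 closes that ring and gives N9 three neighbours: C8, C2 and the aryl group. C2-N9 drops to a single bond, N6-C2 rises to a double bond, and C8-N4, triple in the reactant, is double in the drawn ring.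

Electronic energies in the gas phase, barriers from the reactant at its lowest located minimum; both levels on geometries from B3LYP-D3(BJ)/def2-SVP. This step's barrier reads 6.6 kcal/mol at B3LYP-D3(BJ)/def2-SVP and 6.4 kcal/mol at B3LYP-D3(BJ)/def2-TZVP, a move by -0.2 kcal/mol. In its class the 65 steps computed alike have a median move of -0.2 kcal/mol; eight of ten moves range from -0.5 kcal/mol to +0.2 kcal/mol: this step lies inside that span. A small median move, -0.2 kcal/mol: the allowance is what to mind; take the barrier at B3LYP-D3(BJ)/def2-SVP of a next step computed alike and add the median of its class; the barrier at B3LYP-D3(BJ)/def2-TZVP should lie within 0.4 kcal/mol of that: eight of ten or more of the steps counted came within the allowance. This step's own barriers, 6.6 kcal/mol at B3LYP-D3(BJ)/def2-SVP and 6.4 kcal/mol at B3LYP-D3(BJ)/def2-TZVP, differ by 0.2 kcal/mol; the median puts the sum at 6.4 kcal/mol, a distance of 0.0 kcal/mol: within the allowance. None of the 65 steps counted is this step.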